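`c1ccc([N+:8](=[CH2:7])[O-:5])cc1.Br[C:6]#[CH:3]>>Br[C:6]1=[CH:3][CH2:7][N:8](c2ccccc2)[O:5]1`

`c1ccc([N+:8](=[CH2:7])[O-:5])cc1.OC[C:6]#[CH:3]>>OC[C:6]1=[CH:3][CH2:7][N:8](c2ccccc2)[O:5]1`

The two reactions shown share their class: either one, taken from left to right as drawn, is a 1,3-dipolar cycloaddition of a nitrone to an alkyne.

The bromo member and the hydroxymethyl member differ at one position: C6 carries a bromine atom in the bromo member and a hydroxymethyl group in the hydroxymethyl member. On the left-hand side of each reaction stand two separate molecules. One is the same in both: a nitrone in which N8 carries a phenyl group, is double-bonded to the methylene carbon C7 and is singly bonded to O5, with the positive formal charge on N8 and the negative one on O5. The other is an alkyne with a triple bond C3-C6, a hydrogen on C3 and the varied group on C6. On the right-hand side stands one molecule, built on a five-membered ring of O5, C6, C3, C7 and N8. Two bonds are new there: C7-C3 and O5-C6. C7-N8 drops to a single bond, C3-C6 is a double bond, and both formal charges are gone. No atoms bonded on the left-hand side are unbonded on the right-hand side. On both sides the changed group sits directly on C6, an atom whose bonds change: bromine by its own bond, hydroxymethyl through its methylene carbon, with the hydroxyl oxygen one atom further off.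

Structures are not part of the comparison: reactants and products are those optimised at B3LYP-D3(BJ)/def2-SVP for both levels; reaction energies are ranked with their signs, the more negative being the lower, and not ranked at 1.0 kcal/mol or less apart; the four reaction energies are electronic energies, computed for the gas phase; either member's reaction energy is a difference between the separate, relaxed molecules of the two sides: right-hand side less left-hand side.

At M06-2X/def2-TZVP the reaction energy of the bromo member is -55.4 kcal/mol and that of the hydroxymethyl member -54.5 kcal/mol, 0.9 kcal/mol from each other: no lower member is named.

The bromo member has a reaction energy of -58.0 kcal/mol at ωB97M-V/def2-TZVP, the hydroxymethyl member one of -56.6 kcal/mol: the bromo member is lower in reaction energy by 1.4 kcal/mol.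

The difference, the hydroxymethyl member's reaction energy less the bromo member's, is what a formal exchange would cost or give: the hydroxymethyl member's reaction forwards together with the bromo member's backwards.

Between M06-2X/def2-TZVP and ωB97M-V/def2-TZVP the shifts in reaction energy are -2.6 kcal/mol for the bromo member, -2.1 kcal/mol for the hydroxymethyl member; the difference reads +0.9 kcal/mol at M06-2X/def2-TZVP and +1.4 kcal/mol at ωB97M-V/def2-TZVP and so changes by 0.5 kcal/mol.

For this class the count runs over 474 pairs, which draw on 451 reactions: the median sizes are 2.8 kcal/mol for the shift of a reaction energy and 0.3 kcal/mol for the change of a difference; in eight pairs out of ten the change stays at 0.6 kcal/mol or less; a lower member is named at M06-2X/def2-TZVP in 319 pairs; at ωB97M-V/def2-TZVP that member stays lower in 298, gives way in none, and the call is too close in 21; the pairs counted for the class include this pair.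

For a pair of the class that was not counted, the difference at ωB97M-V/def2-TZVP can be put equal to the one at M06-2X/def2-TZVP, a rule that is off by 0.6 kcal/mol or less eight times out of ten; the lower member stays the lower in 298 of 319 pairs that can be ranked; single reaction energies are shifted at least twice as much, 2.8 kcal/mol against 0.3 kcal/mol in the median; what is measured is the change of level, not the error of either level.

In this pair the difference changes by 0.5 kcal/mol, within the rule's 0.6 kcal/mol; the call is too close at M06-2X/def2-TZVP; at ωB97M-V/def2-TZVP the lower reaction energy belongs to the bromo member.

How often such an estimate holds was counted on some computed cases of the class; for further cases it may hold less often.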